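Look at the two partners as drawn: `c1cccc(C[N:6]2CCC3(CC2)ON=C(N3)c2ccc(cc2)-c2ccc(OC)cc2)c1.C[CH2:3][Br:2]>>COc1ccc(-c2ccc(C3=NO[C@]4(CC[N@+:6](Cc5ccccc5)([CH2:3]C)CC4)N3)cc2)cc1.[Br-:2]`. What sits on the reacting atoms? N6 is a ring nitrogen with three carbons on it: two ring methylene carbons and the methylene carbon of a benzyl group. It carries no hydrogen. C3 is a methylene carbon bonded to a methyl group and to Br2. The biaryl unit carries neither reacting atom. Which bonds have to change? N6-C3 forms and C3-Br2 breaks. In the product N6 bears a formal positive charge and four carbons, and Br2 is bromide.

In kind, the step is a halide displacement at carbon by a tertiary amine.

What would you predict from these structures alone? The forecaster reasoned that the step would create charge. It reasoned that attraction within the resulting ion pair would have to pay for that separation. The forecaster thought that N6 would be a good donor. It thought that the substitution on N6 and the methyl branch at C3 would add to the barrier. The forecaster pictured a late transition state. It expected a carbon-bromine bond stretched well beyond its normal length. It also expected a fairly short N6-C3 bond.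

Now turn to the computed structures. Begin with the bond that breaks: the calculation yields C3-Br2 of length 1.96 Å at the path's start. How long are the two bonds at the transition state? There you find 2.00 Å for N6-C3 and 2.56 Å for C3-Br2 at the saddle. And the new bond in the product cation? You read N6-C3 measuring 1.52 Å at the path's product end. For the forming bond, the blind guess of 2.05 Å for N6-C3 at the saddle point lay 0.05 Å too long. The forecast of 2.60 Å for C3-Br2 ended up 0.04 Å too long.

How far has each bond changed? Bond orders (Wiberg) and charges are from GFN2-xTB. The saddle point carries an N6-C3 bond order of 0.36 in the transition state beside a C3-Br2 bond order of 0.50. How do the three atoms line up? You find N6-C3-Br2 at 158° at the transition state. Which partner gives electrons? The substrate has given up charge at the transition state, and the bromoethane has taken up charge at the saddle point.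

Finally, how high is the barrier? Energies and coordinates were taken from OrbMol v2, which is a neural network potential. The zero is the two partners' complex, with gas-phase free energy (low modes after Grimme, 298 K, 1 atm), save where noted. This step comes out with a barrier of 33.4 kcal/mol. The blind guess of 27.0 kcal/mol for the barrier proved 6.4 kcal/mol too low. The path was traced from a single initial conformer. The potential was trained to match ωB97M-V in def2-TZVPD.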